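In `C[C:5]#[N+:8][O-:9].COC(=O)[C:6]1=[CH:1]CCC1=O>>COC(=O)[C@:6]12C(=O)CC[C@H:1]1[C:5](C)=[N:8][O:9]2`, a methyl group sits on C5, a methyl ester group and the carbonyl carbon of a ring ketone sit on C6, and C1 carries one hydrogen and a ring methylene.

The step drawn here, read from left to right, is a 1,3-dipolar cycloaddition of a nitrile oxide to an alkene.

What are the two molecules on the left? The nitrile oxide `C[C:5]#[N+:8][O-:9]` has C5 triple-bonded to N8, with a positive formal charge on N8 and a negative one on O9. The alkene `COC(=O)[C:6]1=[CH:1]CCC1=O` is a five-membered ring ketone, with C1-C6 as the double bond of the ring.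

What is the molecule on the right? The product `COC(=O)[C@@:6]12[O:9][N:8]=[C:5](C)[C@@H:1]1CCC2=O` is a bicycle. A new ring of five atoms runs through C1, C5, N8, O9 and C6, and it shares C1-C6 with the ketone ring.

Which bonds are new? Two bonds form: C5-C1 and O9-C6.

Which bonds are gone? No bond breaks outright. C1-C6 drops to a single bond, C5-N8 is drawn as a double bond in the product, and both formal charges are absent there.

What does C6 carry on the right? It is bonded to O9, C1, the ester carbon and the ketone carbon, and it bears no hydrogen.

One set of geometries, optimised at B3LYP-D3(BJ)/def2-SVP, serves both levels; reaction energies are differences between the separate, relaxed molecules of the two sides; the energies are electronic, in the gas phase.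

The reaction energy of this step is -34.5 kcal/mol at B3LYP-D3(BJ)/def2-SVP, -41.9 kcal/mol at ωB97M-V/def2-TZVP; the shift is -7.4 kcal/mol.

For this class (1,539 counted steps), the median shift is -7.2 kcal/mol and eight of ten fall between -9.6 kcal/mol and -5.8 kcal/mol; among those counted, this step lies inside that span.

Given a further step of the class, the estimate of the reaction energy at ωB97M-V/def2-TZVP is the value at B3LYP-D3(BJ)/def2-SVP less 7.2 kcal/mol, with a margin of 2.4 kcal/mol, that span's farthest reach from its median; it is the shift's spread that the margin measures: how near either level comes to the true value is another matter.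

On this step: -34.5 kcal/mol less 7.2 kcal/mol gives -41.7 kcal/mol, where ωB97M-V/def2-TZVP gives -41.9 kcal/mol; 0.2 kcal/mol apart, inside the margin.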